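`N#Cc1ccc([C:5]2=[C:3](C(F)(F)F)[CH2:6][S:1](=O)(=O)[CH2:8]2)cc1>>N#Cc1ccc([C:5]([C:3](C(F)(F)F)=[CH2:6])=[CH2:8])cc1.O=[S:1]=O`

`COC(=O)[C:5]1=[C:3](C(F)(F)F)[CH2:6][S:1](=O)(=O)[CH2:8]1>>COC(=O)[C:5]([C:3](C(F)(F)F)=[CH2:6])=[CH2:8].O=[S:1]=O`

Taken from left to right as drawn, each of the two reactions is a cheletropic loss of sulfur dioxide from a 3-sulfolene to a diene.

The 4-cyanophenyl member and the methoxycarbonyl member share one core: each left-hand side is a single molecule built on a five-membered ring of one sulfur and four carbons. In that ring S1 is bonded to C6 and C8, C3 to C6, and C5 to C8, with a double bond drawn between C3 and C5. S1 carries two oxygens, and C3 carries a trifluoromethyl group. Each right-hand side holds two molecules: sulfur dioxide, made up of S1 and its two oxygens, and an open-chain diene whose backbone reads C6, C3, C5, C8. C6-S1 and C8-S1 are gone, and the ring with them. C6-C3 rises to a double bond, and C5-C8 rises to a double bond. C3-C5 drops to a single bond.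

The one group that is changed stands on C5, an atom whose bonds change on both sides of it, and C5 is bonded directly to the group on the left-hand side and on the right-hand side alike. In the 4-cyanophenyl member a carbon of the benzene ring is the point of attachment, with the cyano group at the opposite end of that ring. In the methoxycarbonyl member the carbonyl carbon is the point of attachment, with the methoxy group one atom beyond it. On the left-hand side, C5 lies one bond from C8, which is bonded to S1.

Neither the kind of energy nor the medium changes: each number is an electronic reaction energy in the gas phase; structures are not part of the comparison: reactants and products are those optimised at B3LYP-D3(BJ)/def2-SVP for both levels; both reaction energies are defined alike: the difference between the separate, relaxed molecules of the two sides, with the left-hand side subtracted; two reaction energies within 1.0 kcal/mol of each other are too close to call; otherwise the more negative one is named as the lower.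

Taken at B3LYP-D3(BJ)/def2-SVP, the reaction energy is 6.9 kcal/mol in the 4-cyanophenyl member's case and 6.3 kcal/mol in the methoxycarbonyl member's; the two differ by 0.6 kcal/mol: too close to call.

At ωB97M-V/def2-TZVP, 15.5 kcal/mol is computed as the reaction energy of the 4-cyanophenyl member, 14.4 kcal/mol as that of the methoxycarbonyl member, so that the methoxycarbonyl member lies 1.1 kcal/mol lower.

Subtracting the 4-cyanophenyl member's reaction energy from the methoxycarbonyl member's gives the energy of a formal exchange: the methoxycarbonyl member's reaction forwards, the 4-cyanophenyl member's backwards.

Putting ωB97M-V/def2-TZVP in place of B3LYP-D3(BJ)/def2-SVP shifts the 4-cyanophenyl member's reaction energy by +8.6 kcal/mol and the methoxycarbonyl member's by +8.1 kcal/mol; the difference between the two changes by 0.5 kcal/mol, from -0.6 kcal/mol to -1.1 kcal/mol.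

In this class, where 438 pairs of 294 reactions are counted, a pair's difference changes by a median of 0.7 kcal/mol, against 9.0 kcal/mol for a reaction energy alone, both as sizes; in eight pairs out of ten the change is 1.4 kcal/mol or less; a lower member is named at B3LYP-D3(BJ)/def2-SVP in 330 pairs; at ωB97M-V/def2-TZVP that member stays lower in 295, gives way in none, and the call is too close in 35; the pairs counted for the class include this pair.

For one more pair from the class, the difference at ωB97M-V/def2-TZVP can be put equal to the one at B3LYP-D3(BJ)/def2-SVP, a rule that is off by 1.4 kcal/mol or less eight times out of ten; in 295 of the 330 ranked pairs the lower member stays the same; for a single reaction energy the median shift is 9.0 kcal/mol: at least twice a difference's 0.7 kcal/mol; whether either level is right in itself, these counts do not say.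

This pair: a change of 0.5 kcal/mol in the difference, within the 1.4 kcal/mol that covers eight pairs in ten; and a ranking is possible at ωB97M-V/def2-TZVP (the methoxycarbonyl member lower) but not at B3LYP-D3(BJ)/def2-SVP.

How often such an estimate holds was counted on some computed cases of the class; for further cases it may hold less often.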